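One group is exchanged between the two thiols: `CC(C)C1(S)CC1` carries isopropyl on the ring carbon that holds the sulfur, and `COCC1(S)CC1` carries methoxymethyl on that same carbon. The partner is the same in both, the carbonyl oxide `CC(C)=[O+][O-]`. Drawn for the isopropyl member, the step is `C[C:6](C)=[O+:9][O-:1].CC(C)C1([SH:2])CC1>>CC(C)C1([S:2][C:6](C)(C)[O:9][OH:1])CC1`. The sulfur S2 attaches to the central carbon of the partner, and its hydrogen H2 moves to the terminal oxygen O1. C6-S2 forms, O1-H2 forms and S2-H2 breaks, all in the same step, while C6-O9 drops to a single bond.

The exchanged group stands on none of these atoms. It is attached to the carbon of the three-membered ring that is bonded to S2, next to an atom that receives a new bond and gives up its hydrogen. The ring itself takes no part in the bond changes as drawn. Several questions stand open here. What does an exchange at this position do to the barrier? Does it leave a mark on the reacting bonds at the transition state, and on which of them? Where does each member end?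

The setting, unless another is named: electronic energy, ωB97M-V/def2-TZVP//B3LYP-D3(BJ)/def2-SVP, the gas phase, with a barrier measured from the separated molecules. In the calculation, from the methoxymethyl member to the isopropyl member the barrier in electronic energy above the separated molecules at ωB97M-V/def2-TZVP//B3LYP-D3(BJ)/def2-SVP in the gas phase goes up by 1.2 kcal/mol, from -2.6 kcal/mol to -1.4 kcal/mol.

Now the two saddle points, bond by bond. The group's neighbour S2 is the place to begin, with the new bond it makes to the partner's carbon. How long is C6-S2 in each member? In the optimised structures, C6-S2 at the transition state of the methoxymethyl member, 2.77 Å, is longer than that bond at the transition state of the isopropyl member, 2.70 Å. The hydrogen on its way from sulfur to oxygen comes up next. How long is O1-H2, the other new bond? Here, O1-H2 at the transition state of the methoxymethyl member, 1.42 Å, is shorter than that bond at the transition state of the isopropyl member, 1.50 Å.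

For the progress of the bonds, the bond orders are of Wiberg's kind, in the IAO basis, at B3LYP-D3(BJ)/def2-SVP. The breaking bond S2-H2 comes next, with two overall measures beside it: the two members are about the same in the S2-H2 distance, the mean share of their change in bond order that the three forming and breaking bonds have made and the synchronicity, all at the transition state. Within each member the hydrogen transfer can be read on its own: at the transition state of the methoxymethyl member, O1-H2 and S2-H2 are about equally far along, and O1-H2 and S2-H2 are about equally far along at the transition state of the isopropyl member. As for position on the path, the transition state is early in both members.

The step ends in a hydroperoxide with the sulfur on C6, `CC(C)C1(SC(C)(C)OO)CC1` for one member and `COCC1(SC(C)(C)OO)CC1` for the other. For these two products, the reaction energy in electronic energy between the separate, relaxed molecules of the two sides at ωB97M-V/def2-TZVP//B3LYP-D3(BJ)/def2-SVP in the gas phase for the isopropyl member, -41.0 kcal/mol, is higher than that for the methoxymethyl member, -46.4 kcal/mol. The pair has one other barrier comparison: the barrier in electronic energy above the separated molecules at B3LYP-D3(BJ)/def2-SVP in the gas phase for the methoxymethyl member, -9.7 kcal/mol, is lower than that for the isopropyl member, -7.6 kcal/mol.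

Does the barrier go along with the O1-H2 distance at the transition state in this pair?

In this pair the lower barrier in electronic energy above the separated molecules at ωB97M-V/def2-TZVP//B3LYP-D3(BJ)/def2-SVP in the gas phase goes with the shorter O1-H2 distance at the transition state.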